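`C[C:4](C)=[CH:1]F.Fc1cc(F)cc([C:6](=[O:7])[O:5][OH:3])c1>>C[C:4]1(C)[C@H:1](F)[O:3]1.Fc1cc(F)cc([C:6]([OH:7])=[O:5])c1`

`C[C:4](C)=[CH:1]Br.Fc1cc(F)cc([C:6](=[O:7])[O:5][OH:3])c1>>C[C:4]1(C)[C@H:1](Br)[O:3]1.Fc1cc(F)cc([C:6]([OH:7])=[O:5])c1`

The two reactions shown share their class: either one, taken from left to right as drawn, is an epoxidation of an alkene by a peracid (the Prilezhaev reaction).

The oxidant is the same in both reactions: a peracid on a benzene ring that carries two fluorines. The corresponding carboxylic acid stands on each right-hand side. The left-hand side of each reaction holds that peracid and an alkene with two methyl groups on C4 and, on C1, one hydrogen and one halogen. The right-hand side holds an epoxide beside the carboxylic acid. The epoxide is a three-membered ring of two carbons and one oxygen.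

The bond changes are shared by both members. The right-hand side has three bonds that the left-hand side has not: C4-O3 and C1-O3, which close the epoxide around O3, and H3-O7, which places the hydrogen on O7. O3-H3 and O3-O5 are gone. C4-C1 drops to a single bond, C6-O7 drops to a single bond, and O5-C6 rises to a double bond.

One group is changed, the halogen on C1: the fluoro member has fluorine there and the bromo member has bromine. On both sides it sits directly on C1, an atom whose bonds change. On the left-hand side C1 is a carbon of the alkene double bond, and on the right-hand side it is a carbon of the epoxide ring.

Lower means further towards the negative; at 1.0 kcal/mol or less apart, two reaction energies are too close to call; reactants and products keep their gas-phase structures, and the solvent model is applied to these in a single-point calculation; one definition serves both members: right-hand side less left-hand side, taken between the separate, relaxed molecules of the two sides; neither the kind of energy nor the level changes: each number is an electronic reaction energy at B3LYP-D3(BJ)/def2-SVP.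

In the gas phase the fluoro member shows a reaction energy of -56.8 kcal/mol, the bromo member one of -51.8 kcal/mol; the difference comes to 5.0 kcal/mol, and the lower value belongs to the fluoro member.

In a conductor-like polarizable continuum model of toluene, -58.5 kcal/mol is computed as the reaction energy of the fluoro member, -53.3 kcal/mol as that of the bromo member; the two differ by 5.2 kcal/mol, with the fluoro member the lower.

Run the bromo member's reaction forwards and the fluoro member's backwards, on paper: the energy of that exchange is the bromo member's reaction energy less the fluoro member's.

From the gas phase to the conductor-like model of toluene, -1.7 kcal/mol is the shift of the fluoro member's reaction energy and -1.5 kcal/mol that of the bromo member's; the difference reads +5.0 kcal/mol in the gas phase and +5.2 kcal/mol in the conductor-like model of toluene and so changes by 0.2 kcal/mol.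

From 412 reactions of this class 570 pairs were formed and counted: the median sizes are 1.5 kcal/mol for the shift of a reaction energy and 0.2 kcal/mol for the change of a difference; in eight pairs out of ten the change stays at 0.5 kcal/mol or less; a lower member is named in the gas phase in 314 pairs; in the conductor-like model of toluene that member stays lower in 302, gives way in none, and the call is too close in 12; this pair was itself counted.

If a further pair from the class is to be judged, take the difference as it stands in the gas phase and use that value in the conductor-like model of toluene: eight pairs out of ten stay within 0.5 kcal/mol; in 302 of the 314 ranked pairs the lower member stays the same; for a single reaction energy the median shift is 1.5 kcal/mol, two times the difference's 0.2 kcal/mol or more; what is measured is the change of medium, not the error of the continuum model.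

Carried over unchanged, this pair's difference would be off by 0.2 kcal/mol, within the 0.5 kcal/mol allowed; the fluoro member stays the lower member, in the gas phase and in the conductor-like model of toluene.

How often such an estimate holds was counted on some computed cases of the class; for further cases it may hold less often.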